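Which bonds change when acetic acid meets this carbodiimide, and what sits at the atoms that react?

Take the drawing and read the groups on the reacting atoms from it: `C[N:9]=[C:5]=Nc1cccc(C(F)(F)F)c1.C[C:2](=[O:4])[OH:3]>>C[NH:9]/[C:5](=N/c1cccc(C(F)(F)F)c1)[O:4][C:2](C)=[O:3]`. As drawn, from left to right, this step is an addition of a carboxylic acid to a carbodiimide over a ring of six, giving the O-acylisourea.

The carbodiimide has its carbon C5 between two nitrogens, and each of them is double-bonded to it. One of these nitrogens, N9, carries a methyl group. The other carries a phenyl ring with a trifluoromethyl group at the meta position. In acetic acid, C2 bears a methyl group, the carbonyl oxygen O4 and the hydroxyl oxygen O3, and O3 holds H3.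

Now the bonds. Two bonds form and one breaks. H3 passes from O3 to N9: O3-H3 breaks and N9-H3 forms. O4 is joined to C5 by a new bond, C5-O4. On the carbodiimide side, N9-C5 drops to a single bond. On the acid side, O4-C2 drops to a single bond and C2-O3 rises to a double bond.

In the product, C5 carries N9 as an amino nitrogen with its methyl group and the former H3. C5 also carries O4, which links it to C2. O3 is now the carbonyl oxygen of the acetyl group on O4.

The structures are the gas-phase ones throughout, and a solvent model is laid on them in single-point calculations; one level serves throughout, B3LYP-D3(BJ)/def2-SVP, and the energies are electronic; as its zero a barrier has the separated molecules. For this step a barrier of 6.8 kcal/mol in a conductor-like polarizable continuum model of acetonitrile stands beside one of 7.4 kcal/mol in the SMD (solvation model based on density) continuum model of acetonitrile, and the shift is +0.6 kcal/mol. Taking the 69 counted steps of the class together, the median of the shifts is +0.8 kcal/mol, and +0.5 kcal/mol to +1.2 kcal/mol is the span of eight in ten; this step, itself counted, lies within that span. With a further step of the class in view, the barrier in the SMD model of acetonitrile is estimated as the one in the conductor-like model of acetonitrile plus 0.8 kcal/mol, in most cases within 0.4 kcal/mol, the span's greatest distance from the median; that margin is on the change of model alone. For the step at hand, 6.8 kcal/mol plus 0.8 kcal/mol gives 7.6 kcal/mol; in the SMD model of acetonitrile the calculation finds 7.4 kcal/mol, a distance of 0.2 kcal/mol, inside the margin; the barrier in the conductor-like model of acetonitrile, left as it is, lies 0.6 kcal/mol from the value computed in the SMD model of acetonitrile.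

How often such an estimate holds was counted on some computed cases of the class; for further cases it may hold less often.

On the same geometries the more reliable ωB97M-V/def2-TZVP puts this step's gas-phase barrier 7.3 kcal/mol higher than B3LYP-D3(BJ)/def2-SVP does.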